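The first job is to read the two structures at the reactant end of the path, where every atom still has its drawn neighbours. One partner is `FC(F)(F)[C:6]#[N+:5][S-:7]`. Its three-atom chain runs C6, N5, S7: C6 carries the trifluoromethyl group and is triple-bonded to N5, and S7 hangs on N5 as the terminal atom. N5 bears a formal plus and S7 a formal minus. The other partner is the ketone `C1C[C:3](=[O:1])CCO1`, a six-membered ring with one ring oxygen. Its carbonyl carbon C3 is double-bonded to O1 and has two ring methylene groups as its other neighbours.

The step as drawn is `FC(F)(F)[C:6]#[N+:5][S-:7].C1C[C:3](=[O:1])CCO1>>FC(F)(F)[C:6]1=[N:5][S:7][C:3]2(CCOCC2)[O:1]1`. The step drawn here, read from left to right, is a 1,3-dipolar cycloaddition of a nitrile sulfide to a carbonyl group.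

Now to what the drawing demands. Two bonds form, C6-O1 and S7-C3. Note which way round this is: the carbon end of the chain takes the oxygen of the carbonyl group, and the sulfur end takes its carbon. O1-C3 drops to a single bond. C6-N5 is drawn triple on the left and double on the right. The formal charges of the left-hand structure are gone on the right, and C3 ends up with four single bonds. The right-hand structure holds a new five-membered ring that shares one carbon with the old six-membered ring.

From here on, barriers are counted from the complex of the two partners; unless something else is named they are given in electronic energy, in the gas phase, at B3LYP-D3(BJ)/def2-SVP. By bond order is meant the Wiberg bond order in the IAO basis, by charge the IAO charge.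

How long are C6-O1 and S7-C3 on the climb, and what is the energy there? 25% into the stretch of the path in which the bonds change, the electronic energy at B3LYP-D3(BJ)/def2-SVP in the gas phase stands at 12.1 kcal/mol above the complex of the two partners; C6-O1 is 2.02 Å long (bond order 0.22), S7-C3 is 2.88 Å long (0.16).

Where does the transition state lie? The transition state comes at 34% of the stretch of the path in which the bonds change.

How far have the bond changes come at that point? Judged by how far the bond changes have come at the transition state, 29% on average (under 40% early, over 60% late), the transition state is early; the per cent of the stretch says where it lies on the way, which is another measure.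

How high is the transition state? The climb comes out as a 12.8 kcal/mol barrier in electronic energy above the complex of the two partners at B3LYP-D3(BJ)/def2-SVP in the gas phase. Beside it stands a 13.2 kcal/mol barrier in electronic energy above the complex of the two partners at ωB97M-V/def2-TZVP//B3LYP-D3(BJ)/def2-SVP in the gas phase.

The path runs in one stage.

What do C6-O1 and S7-C3 look like beyond the transition state? 98% into the stretch of the path in which the bonds change, the electronic energy at B3LYP-D3(BJ)/def2-SVP in the gas phase stands at 21.0 kcal/mol below the complex of the two partners; C6-O1 is 1.37 Å long (bond order 1.03), S7-C3 is 2.08 Å long (0.84).

At 98% of that stretch the path is not yet at its end: the energy there lies 9.1 kcal/mol above the minimum at the product end of the path. The step as drawn has a reaction energy in electronic energy between the minima at the two ends of the path at B3LYP-D3(BJ)/def2-SVP in the gas phase that comes to -30.1 kcal/mol. B3LYP-D3(BJ)/def2-SVP puts this step's reaction energy too high: on the same geometries ωB97M-V/def2-TZVP gives -40.9 kcal/mol.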